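`Brc1ccc([C:4]#[N+:7][S-:3])cc1.CS[CH:5]=[CH2:6]>>CS[C@@H:5]1[C:4](c2ccc(Br)cc2)=[N:7][S:3][CH2:6]1`

`[CH:4]#[N+:7][S-:3].CS[CH:5]=[CH2:6]>>CS[C@H:5]1[CH:4]=[N:7][S:3][CH2:6]1`

The two reactions shown share their class: either one, taken from left to right as drawn, is a 1,3-dipolar cycloaddition of a nitrile sulfide to an alkene.

Same in the 4-bromophenyl member and the hydrogen member: the alkene partner, with a methylsulfanyl group on C5 and a methylene end at C6, and the nitrile sulfide chain of C4, N7 and S3. Left-hand side of each: two separate molecules, the nitrile sulfide and the alkene. In the nitrile sulfide, N7 carries a formal plus charge and S3 a formal minus charge. Right-hand side of each: one neutral molecule with a five-membered ring. In that ring, C4 is bonded to N7, N7 to S3, S3 to C6, C6 to C5 and C5 to C4.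

New on the right-hand side: C4-C5 and S3-C6, each joining the two partners. C5-C6 drops to a single bond, and C4-N7, drawn triple on the left-hand side, is drawn double on the right-hand side.

The one group that is changed stands on C4: a 4-bromophenyl group in the 4-bromophenyl member, a hydrogen in the hydrogen member. It sits on C4 on both sides, directly on an atom whose bonds change. The bromine sits para on the phenyl ring, further off.

The four reaction energies are electronic energies, computed for the gas phase; lower means further towards the negative; at 1.0 kcal/mol or less apart, two reaction energies are too close to call; the same structures, those optimised at B3LYP-D3(BJ)/def2-SVP, are used at both levels; right-hand side less left-hand side, taken between the separate, relaxed molecules of the two sides: that is either member's reaction energy.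

At M06-2X/def2-TZVP, -45.1 kcal/mol is computed as the reaction energy of the 4-bromophenyl member, -47.5 kcal/mol as that of the hydrogen member; the difference comes to 2.4 kcal/mol, and the lower value belongs to the hydrogen member.

The 4-bromophenyl member's reaction energy at ωB97M-V/def2-TZVP amounts to -51.4 kcal/mol, the hydrogen member's to -52.3 kcal/mol; the two differ by 0.9 kcal/mol: too close to call.

On paper, the hydrogen member's reaction forwards and the 4-bromophenyl member's backwards add up to an exchange, whose energy is the hydrogen member's reaction energy less the 4-bromophenyl member's.

The step from M06-2X/def2-TZVP to ωB97M-V/def2-TZVP changes the reaction energy of the 4-bromophenyl member by -6.3 kcal/mol and that of the hydrogen member by -4.8 kcal/mol; the difference reads -2.4 kcal/mol at M06-2X/def2-TZVP and -0.9 kcal/mol at ωB97M-V/def2-TZVP and so changes by 1.5 kcal/mol.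

In this class, where 1,143 pairs of 638 reactions are counted, the median shift of a reaction energy is 6.0 kcal/mol in size, the median change of a difference 0.4 kcal/mol; eight in ten differences change by 0.8 kcal/mol or less; of 896 pairs with a lower member at M06-2X/def2-TZVP, that member is still the lower at ωB97M-V/def2-TZVP in 829, the other one in none, and the call is too close in 67; this pair was itself counted for the class.

If a further pair from the class is to be judged, the difference at M06-2X/def2-TZVP is kept as the estimate at ωB97M-V/def2-TZVP, with 0.8 kcal/mol either way covering eight cases out of ten; the lower member stays the lower in 829 of 896 pairs that can be ranked; one reaction energy alone shifts by 6.0 kcal/mol in the median, at least double the 0.4 kcal/mol of a difference; what is measured is the change of level, not the error of either level.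

For this pair the rule is off by 1.5 kcal/mol, a miss outside the 0.8 kcal/mol that covers eight pairs in ten; and a ranking is possible at M06-2X/def2-TZVP (the hydrogen member lower) but not at ωB97M-V/def2-TZVP.

How often such an estimate holds was counted on some computed cases of the class; for further cases it may hold less often.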